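The bonds to be made in `Fc1ccccc1[C:3]#[N+:8][S-:5].c1cc([C:1]#[CH:4])co1>>Fc1ccccc1-[c:3]1[n:8][s:5][c:1](-c2ccoc2)[cH:4]1` are C3-C4 and S5-C1. As drawn, from left to right, this step is a 1,3-dipolar cycloaddition of a nitrile sulfide to an alkyne. No bond is drawn as breaking: both new links join an end of the dipole to an end of the alkyne's triple bond. In the nitrile sulfide, C3 is triple-bonded to N8, N8 carries the formal positive charge, and S5, at the end of the chain, carries the formal negative charge. C3 also bears a phenyl ring, and a fluorine is bonded to the ring carbon next to the one joined to C3. The alkyne is a furan with an ethynyl group at a beta position of the ring, counted from the oxygen. C1 is the internal alkyne carbon, bonded to the furan ring, and C4 is the terminal one, carrying a hydrogen. Of these two carbons, C4 forms its new bond to C3, the carbon bearing the fluorophenyl group, and C1 forms its new bond to S5, the negatively charged end. The product is an isothiazole, a five-membered ring running C3, N8, S5, C1, C4 with no formal charge on any atom. C3-N8 and C4-C1, each a triple bond in the reactants, are drawn in it as ring bonds. The level is B3LYP-D3(BJ)/def2-SVP throughout, and the kind of energy is electronic; a barrier is counted from the separated molecules; the geometries are those optimised in the gas phase, and a solvent model enters by single-point energies on them. For this step the calculation gives a barrier of 7.7 kcal/mol in the gas phase and of 9.8 kcal/mol in a conductor-like polarizable continuum model of acetonitrile, and the shift is +2.1 kcal/mol. Looking at all 413 counted steps of this class, a median shift of +2.5 kcal/mol is found, and a span of +1.9 kcal/mol to +3.8 kcal/mol for eight of ten; this step belongs to those counted and lies within that span. When a further step of the class is taken up, add 2.5 kcal/mol to its barrier in the gas phase to estimate the one in the conductor-like model of acetonitrile; the margin that goes with the estimate is 1.3 kcal/mol, the span's greatest distance from the median; such a margin leaves the continuum model's own error aside; with 1.3 kcal/mol of margin on 2.5 kcal/mol, eight cases of ten share the sign of the shift, while its size runs from +1.9 kcal/mol to +3.8 kcal/mol. On the present step 7.7 kcal/mol plus 2.5 kcal/mol comes out at 10.2 kcal/mol, and the calculation in the conductor-like model of acetonitrile has 9.8 kcal/mol, so that 0.4 kcal/mol lies between the two, inside the margin; had nothing been added, 2.1 kcal/mol would lie between the two.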